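`C[C@@:1]1(C(F)F)[CH:8]=[CH:5][O:9]1>>C/[C:1](C(F)F)=[CH:8]/[CH:5]=[O:9]`

`C[C@@:1]1(c2ccncc2)[CH:8]=[CH:5][O:9]1>>C/[C:1](c1ccncc1)=[CH:8]/[CH:5]=[O:9]`

The two reactions drawn here belong to one class: read from left to right, each is a four-electron ring opening of a 2H-oxete.

The single change between the two structures is the group on C1: the difluoromethyl member carries a difluoromethyl group there, the 4-pyridyl member a 4-pyridyl group, attached through the ring carbon para to the ring nitrogen. Every other atom of the two reactants is the same. Each reactant is a four-membered ring built from three carbons, C1, C8 and C5, and one oxygen, O9. C1 is the saturated ring carbon; besides the changed group it bears a methyl group, and it has ring bonds to C8 and O9. C8 and C5 each bear one hydrogen and are joined by the ring double bond, and C5 is bonded to O9. In both members O9-C1 breaks and the ring opens. C8-C1 rises to a double bond. O9-C5 rises to a double bond. C5-C8 drops to a single bond. The changed group stands directly on C1, one end of the breaking bond and one end of the new double bond. Each product is an open-chain unsaturated aldehyde: C5 is the aldehyde carbon with O9 as its carbonyl oxygen, and the alkene carbon C1 keeps the methyl group and the changed group.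

At 1.0 kcal/mol or less a gap counts as too close to call; either member's barrier starts from the reactant at its lowest located minimum; one set of geometries, from B3LYP-D3(BJ)/def2-SVP, serves both levels; the kind of energy and the medium stay the same throughout: electronic energy, in the gas phase.

At B3LYP-D3(BJ)/def2-SVP the calculation gives 24.8 kcal/mol for the difluoromethyl member and 22.7 kcal/mol for the 4-pyridyl member: the 4-pyridyl member has the lower one, by 2.1 kcal/mol.

At ωB97M-V/def2-TZVP one finds a barrier of 27.7 kcal/mol for the difluoromethyl member and of 27.1 kcal/mol for the 4-pyridyl member: the two lie 0.6 kcal/mol apart, too close to call.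

Between B3LYP-D3(BJ)/def2-SVP and ωB97M-V/def2-TZVP the two barriers move by +2.9 kcal/mol (the difluoromethyl member) and +4.4 kcal/mol (the 4-pyridyl member); taken as the 4-pyridyl member's barrier less the difluoromethyl member's, the gap is -2.1 kcal/mol at B3LYP-D3(BJ)/def2-SVP and -0.6 kcal/mol at ωB97M-V/def2-TZVP, a move of 1.5 kcal/mol.

Taking the counted pairs of the class together, 368 pairs of 264 reactions, a barrier's move has a median size of 3.5 kcal/mol, a gap's move one of 0.3 kcal/mol, and eight of ten gaps move by no more than 1.5 kcal/mol; counted over the 296 pairs whose gap is called at B3LYP-D3(BJ)/def2-SVP: the same order at ωB97M-V/def2-TZVP in 279, the other order in none, too close to call in 17; this pair is one of those counted.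

As for a further pair of this class, the gap at ωB97M-V/def2-TZVP is usually found within 1.5 kcal/mol of the gap at B3LYP-D3(BJ)/def2-SVP; against a gap's 0.3 kcal/mol, a barrier's own median move is 3.5 kcal/mol: twice as much or more; these numbers are on the change of level alone, not on how true either level is.

Worked on this pair: a move of 1.5 kcal/mol, within the 1.5 kcal/mol that eight of ten keep; the pair's order, called at B3LYP-D3(BJ)/def2-SVP, comes too close to call at ωB97M-V/def2-TZVP.

How often such an estimate holds was counted on some computed cases of the class; for further cases it may hold less often.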